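The step is drawn as `CO[C:4](=[CH2:2])[O:5][CH2:8][C:3]#[C:6]c1cccc([N+](=O)[O-])c1>>CO[C:4]([CH2:2][C:6](c1cccc([N+](=O)[O-])c1)=[C:3]=[CH2:8])=[O:5]`. C4 carries a methoxy group and is bonded to the methylene end C2 and to O5. O5 is bonded to the methylene carbon C8, and C8 is bonded to the alkyne carbon C3. The second alkyne carbon, C6, bears a phenyl ring with a nitro group in the meta position.

Across the arrow, C2-C6 forms and O5-C8 breaks. C4-O5 rises to a double bond, which completes the ester group, while C2-C4 drops to a single bond. C8-C3 rises to a double bond, and C3-C6, drawn triple in the reactant, is drawn double in the product. As drawn, from left to right, this step is a propargyl Claisen-type [3,3]-sigmatropic rearrangement to an allene. At the transition state the reacting atoms form a ring of six atoms.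

One saddle point connects these two structures. How high is it, and what does its height become when the kind of energy changes? For the discussion of that height, here the level is ωB97M-V/def2-TZVP//B3LYP-D3(BJ)/def2-SVP in the gas phase, energies are told in electronic energy and a barrier is measured from the reactant at its lowest located minimum, save where something else is named. On that footing the calculation gives a 25.2 kcal/mol barrier in electronic energy above the reactant at its lowest located minimum at ωB97M-V/def2-TZVP//B3LYP-D3(BJ)/def2-SVP in the gas phase.

Zero-point energy is the vibrational energy that a molecule retains even at absolute zero. With this term included, the step has a 23.7 kcal/mol barrier in electronic energy with zero-point energy above the reactant at its lowest located minimum at ωB97M-V/def2-TZVP//B3LYP-D3(BJ)/def2-SVP in the gas phase. Seen as a shift, at B3LYP-D3(BJ)/def2-SVP in the gas phase, electronic energy with zero-point energy in place of electronic energy lowers the barrier, counted from the reactant at its lowest located minimum, by 1.5 kcal/mol.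

The next kind of energy is enthalpy, for which the calculation yields a 23.4 kcal/mol barrier in enthalpy above the reactant at its lowest located minimum at ωB97M-V/def2-TZVP//B3LYP-D3(BJ)/def2-SVP in the gas phase. As a shift, at B3LYP-D3(BJ)/def2-SVP in the gas phase, enthalpy in place of electronic energy lowers the barrier, counted from the reactant at its lowest located minimum, by 1.8 kcal/mol.

Free energy comes next, and here the saddle point stands at a 25.7 kcal/mol barrier in free energy (harmonic, 1 atm) above the reactant at its lowest located minimum at ωB97M-V/def2-TZVP//B3LYP-D3(BJ)/def2-SVP in the gas phase. The corresponding shift is stated as follows: at B3LYP-D3(BJ)/def2-SVP in the gas phase, free energy (harmonic, 1 atm) in place of electronic energy moves the barrier, counted from the reactant at its lowest located minimum, by 0.5 kcal/mol: the two values count as about the same. A separate treatment of the low modes gives a 24.7 kcal/mol barrier in free energy (low modes after Grimme, 1 atm) above the reactant at its lowest located minimum at ωB97M-V/def2-TZVP//B3LYP-D3(BJ)/def2-SVP in the gas phase.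

The standard state is the last choice to examine. With the other standard state, the step has a 25.7 kcal/mol barrier in free energy (harmonic, 1 M) above the reactant at its lowest located minimum at ωB97M-V/def2-TZVP//B3LYP-D3(BJ)/def2-SVP in the gas phase. The treatment of the low modes then gives a 24.7 kcal/mol barrier in free energy (low modes after Grimme, 1 M) above the reactant at its lowest located minimum at ωB97M-V/def2-TZVP//B3LYP-D3(BJ)/def2-SVP in the gas phase.

There remains the question of where the step leads. The step has a reaction energy of -42.3 kcal/mol in electronic energy between the minima at the two ends of the path at B3LYP-D3(BJ)/def2-SVP in the gas phase. The calculation finds a reaction energy of -41.0 kcal/mol in electronic energy between the minima at the two ends of the path at ωB97M-V/def2-TZVP//B3LYP-D3(BJ)/def2-SVP in the gas phase.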